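Each of the two molecules bears one bromine and one hydrogen on its terminal carbon, and these are the only substituents in the system. Both molecules are bromoketene, yet they enter the reaction through different parts of the same structure. In one of them, `O=[C:3]=[CH:8]Br`, the bromine-bearing carbon C8 is itself a reacting atom, and its neighbour C3 is the central carbon of the cumulated unit. The oxygen on C3 stays on that carbon throughout. In the other, `BrC=[C:7]=[O:5]`, the reacting atoms are the central carbon C7 and its oxygen O5, and the bromine-bearing carbon stands next to C7, outside the set of reacting atoms. So one molecule reacts across its carbon-carbon double bond, and the other across its carbon-oxygen double bond.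

The whole change is written `O=[C:3]=[CH:8]Br.BrC=[C:7]=[O:5]>>O=[C:3]1[C@H:8](Br)/[C:7](=C\Br)[O:5]1`. Two bonds form: C8 joins C7 in the new bond C8-C7, and C3 joins O5 in the new bond C3-O5. In the same step, C8-C3 drops to a single bond and C7-O5 drops to a single bond.

The product, `O=[C:3]1[C@H:8](Br)/[C:7](=C\Br)[O:5]1`, contains a four-membered ring of three carbons and one oxygen. Going round this ring, C3 is bonded to C8, C8 to C7, C7 to O5, and O5 back to C3. C3 keeps its oxygen as a ring carbonyl group, and with O5 it forms an ester linkage inside the ring. C8 keeps its bromine and its hydrogen and is drawn as a stereocentre. C7 bears the other bromine-bearing carbon through an exocyclic double bond, so the second bromine ends up outside the ring, on an alkene carbon, with its hydrogen beside it.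

For this reaction's class there is a card, counted over 47 reactions that we computed ourselves; as drawn, each is a [2+2] cycloaddition of two ketenes to a 4-alkylidene beta-lactone (the diketene type), and each has a path that joins its two ends; all of them pair two ketenes with at most one group each, and have a halogen as their varied group. At ωB97M-V/def2-TZVP//B3LYP-D3(BJ)/def2-SVP in the gas phase, all energies are electronic; a barrier counts from the separated molecules. On the card the middle eight tenths of the barriers run from 9.3 kcal/mol to 18.6 kcal/mol, around a median of 13.7 kcal/mol. Tried on its own members, each left out in turn, the median of the others misses the calculated barrier by 2.9 kcal/mol on the mean; 40% of these estimates lie within two kcal/mol. This reaction's own estimate, made without it, is 13.6 kcal/mol. Computed for this reaction itself, the barrier is 18.2 kcal/mol. That lies inside the span of the card's middle eight tenths. The estimate came out 4.6 kcal/mol too low, a miss larger than the card's mean error of 2.9 kcal/mol. At the saddle point, for C8-C7 eight of ten of the card's reactions have 1.64 Å to 1.92 Å, the card estimates 1.78 Å, and the calculation gives 1.91 Å; for C3-O5 eight of ten of the card's reactions have 2.35 Å to 2.60 Å, the card estimates 2.45 Å, and the calculation gives 2.32 Å. By how far its bonds have changed, this is an early transition state.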